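`COC[C@H:1](C)[OH:7].CC/[CH:5]=[N:6]/C`

The carbon C1 of the alcohol `COC[C@H:1](C)[OH:7]` bears a methyl group, a methoxymethyl group, the hydrogen H1 and the oxygen O7, and O7 carries the hydrogen H7. The imine `CC/[CH:5]=[N:6]/C` has a double bond between C5 and N6; C5 bears an ethyl group and one further hydrogen, and N6 bears a methyl group. The product side holds the ketone `COC[C:1](C)=[O:7]` and the amine `CC[CH2:5][NH:6]C`. As drawn, from left to right, this step is an uncatalysed transfer of two hydrogens from an alcohol to an imine. H1 leaves C1 and passes to C5, where H1-C5 is a new bond. H7 leaves O7 and passes to N6, where H7-N6 is a new bond. The bonds H1-C1 and O7-H7 are gone on the product side. C1-O7 rises to a double bond, the carbonyl group of the ketone. C5-N6 drops to a single bond. In the ketone, C1 bears the methyl group, the methoxymethyl group and O7, and the stereocentre drawn at C1 in the alcohol is gone. In the amine, C5 bears the ethyl group, the former H1 and its original hydrogen, and N6 bears the methyl group and the former H7. Electronic energies in the gas phase are used throughout; the two levels differ in how the energy is computed, not in the structures: the geometries are those of B3LYP-D3(BJ)/def2-SVP; by reaction energy is meant the difference between the separate, relaxed molecules of the two sides. At M06-2X/def2-TZVP this step's reaction energy is -2.2 kcal/mol; at ωB97M-V/def2-TZVP it is -3.5 kcal/mol: the reaction energy shifts by -1.3 kcal/mol. Within the class, over 168 counted steps, the shift has a median of -1.2 kcal/mol, eight of ten from -1.6 kcal/mol to -0.9 kcal/mol; among those counted, this step lies inside that span. As to a further step of the class, take 1.2 kcal/mol off the value at M06-2X/def2-TZVP, and the result estimates that step's reaction energy at ωB97M-V/def2-TZVP, allowing 0.4 kcal/mol (how far that span reaches from its median); the margin is on the shift between the two levels alone, not on how accurate either level is. Worked on this step, -2.2 kcal/mol less 1.2 kcal/mol makes -3.4 kcal/mol, where ωB97M-V/def2-TZVP gives -3.5 kcal/mol; the difference, 0.1 kcal/mol, is inside the margin.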